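Let us begin with what the forecaster has in front of it: the two structures, the bonds that change, the level, the medium and the question put to it. Of the calculation's numbers it has none. We put the step on the board: `c1ccc([C:7]#[N+:9][S-:2])cc1.CS[CH:5]=[CH2:1]>>CS[C@H:5]1[S:2][N:9]=[C:7](c2ccccc2)[CH2:1]1`.

The step drawn here, read from left to right, is a 1,3-dipolar cycloaddition of a nitrile sulfide to an alkene.

Partner A is `[S-:2][N+:9]#[C:7]c1ccccc1`, which bears S2, C7 and N9, and partner B is `[CH2:1]=[CH:5]SC`, which bears C1 and C5.

Let us read the drawing slowly. In partner A, C7 carries the phenyl ring and is joined to N9, and N9 is joined to S2. S2 bears the formal negative charge and N9 the positive one. In partner B, C5 carries the methylthio group and C1 is the methylene end. Two bonds form, C7-C1 and S2-C5. C1-C5 drops to a single bond, and C7-N9 is drawn triple on the left and double on the right. The product is a five-membered ring holding sulfur, nitrogen and three carbons.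

What does the forecaster make of this? The forecaster reasoned that the methylthio group would push electron density into the alkene and put the largest coefficient of the filled orbital on C1. The forecaster judged that C7 would be the more electrophilic and more strongly bonding end of the dipole. It expected C7-C1 to be well advanced at the transition state and S2-C5 to stay long. The forecaster pictured S2 as a soft, long-range terminus that would trail behind. It reasoned that a highly reactive dipole and an electron-rich vinyl sulfide should have a narrow frontier-orbital gap. The forecaster inferred from that gap a figure for the climb above the complex. The forecaster expected a strongly exergonic step that would trade a weak dipole and an alkene pi bond for two sigma bonds and a conjugated cyclic imine. It concluded that the transition state should come early.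

Now we turn to the calculation. The path has a single stage, and the transition state has a single imaginary frequency of 303i cm-1. Before any energy we fix our terms: the level is ωB97M-V/def2-TZVP//B3LYP-D3(BJ)/def2-SVP in the gas phase, the energies are given in free energy (harmonic, 1 atm) and a barrier is counted from the complex of the two partners, unless something else is named.

For the climb from the complex the calculation gives a barrier that comes to 17.5 kcal/mol above the complex of the two partners, in free energy (harmonic, 1 atm) at ωB97M-V/def2-TZVP//B3LYP-D3(BJ)/def2-SVP in the gas phase. The blind forecast of 11.0 kcal/mol for the barrier in free energy (harmonic, 1 atm) above the complex of the two partners at ωB97M-V/def2-TZVP//B3LYP-D3(BJ)/def2-SVP in the gas phase lies 6.5 kcal/mol under the calculated value.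

Across the whole step we find a reaction energy of -38.0 kcal/mol between the minima at the two ends of the path, in free energy (harmonic, 1 atm) at ωB97M-V/def2-TZVP//B3LYP-D3(BJ)/def2-SVP in the gas phase.

Next we pull the two partners apart at the transition state and ask what each one pays. Partner A carries an electronic distortion energy of partner A of 13.2 kcal/mol at B3LYP-D3(BJ)/def2-SVP in the gas phase. Partner B carries an electronic distortion energy of partner B of 3.7 kcal/mol at B3LYP-D3(BJ)/def2-SVP in the gas phase. Put back in contact, they show an electronic interaction energy of -15.2 kcal/mol between the two distorted partners at the transition state at B3LYP-D3(BJ)/def2-SVP in the gas phase. The frontier orbitals of the separate partners come next on the board: the gap from the HOMO of partner A to the LUMO of partner B at B3LYP-D3(BJ)/def2-SVP, 5.8 eV, is larger than the gap from the HOMO of partner B to the LUMO of partner A at B3LYP-D3(BJ)/def2-SVP, 3.9 eV.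

Now the geometry of the transition state. In the optimised structure we measure C7-C1 measuring 2.20 Å at the transition state. The forecast of 2.20 Å for C7-C1 is exactly the calculated value and counts as a hit. On the sulfur side we find S2-C5 measuring 2.98 Å. The forecast of 2.60 Å for S2-C5 is 0.38 Å shorter than the calculated value. For scale we look at the finished ring, with C7-C1 measuring 1.52 Å at the product end of the path and S2-C5 measuring 1.86 Å.

One question remains, where the transition state stands along the path, and we need our terms for it: the charges are IAO charges and the bond orders are of Wiberg's kind, in the IAO basis, at B3LYP-D3(BJ)/def2-SVP. The forming pair shows C7-C1 with a bond order of 0.30 at the transition state and S2-C5 with a bond order of 0.19. The two bonds drawn as multiple bonds show C7-N9 with a bond order of 2.12 and C1-C5 with a bond order of 1.61. Of the stretching of the two forming bonds in the imaginary mode, C7-C1 makes up 81%. Counting from the reactant end, C7-C1 has made 31% of its change in bond order at the transition state, and S2-C5 has made 19% of its change in bond order. On average the two forming bonds stand at 25% of their change in bond order, with a synchronicity of 0.77 at the transition state. The blind forecast that the transition state would be early holds: the saddle point is early.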